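In the labelled reaction `CN(C)C(=O)[C:6]1=[CH:3][CH2:7]N(C)[CH2:9]1>>CN(C)C(=O)[c:6]1[cH:3][cH:7]n(C)[cH:9]1.[H][H]`, the dimethylamide group sits on C6, directly next to the reacting carbon C9, while the other reacting carbon, C7, has as its neighbour C3, which carries one hydrogen and no group; a methyl group sits on the ring nitrogen, which stands between C7 and C9. The step drawn here, read from left to right, is a loss of dihydrogen from a five-membered ring (a 1,4-elimination across the ring). The left side is one molecule, `CN1[CH2:7][CH:3]=[C:6](C(=O)N(C)C)[CH2:9]1`, a dihydropyrrole with one carbon-carbon double bond in its ring, between C3 and C6. Both C7 and C9 are methylene carbons there, each with two hydrogens, of which the one that leaves is here called H7 on C7 and H9 on C9. The right side is two molecules: `CN(C)C(=O)[c:6]1[cH:3][cH:7]n(C)[cH:9]1`, a pyrrole, and `[H][H]`, dihydrogen. In the pyrrole, C7 and C9 each carry one hydrogen. The bonds C7-H7 and C9-H9 break, and H7-H9 forms as the one bond of the dihydrogen molecule. C3-C6 drops to a single bond. With the pyrrole drawn with localised double bonds, C7-C3 rises to a double bond, and C6-C9 rises to a double bond. Everything here is at B3LYP-D3(BJ)/def2-SVP in the gas phase, the geometries and harmonic frequencies too; the class is one in which one molecule becomes two; for both reaction energies the reactant side's energy is taken off the product side's: a difference between the separate, relaxed molecules of the two sides; each species counts as an ideal gas at 1 atm, 298.15 K. For this step the calculation gives a reaction energy of 3.4 kcal/mol in electronic energy and of -11.7 kcal/mol in free energy: its correction is -15.1 kcal/mol. The entropy term alone comes to -9.4 kcal/mol: two molecules move and turn freely where one did, and what was vibration is now free motion; the remaining -5.7 kcal/mol of the correction comes from zero-point energy and thermal enthalpy. Over 8,144 computed steps of every class in which one molecule becomes two (up to 24 non-hydrogen atoms), the median correction is -15.1 kcal/mol, four in five from -17.1 kcal/mol to -13.3 kcal/mol; a step of an unknown class can go by this: take 15.1 kcal/mol off its electronic reaction energy, give or take 2.0 kcal/mol. The margin is too narrow for some kinds of splitting, though, which take off about 18 kcal/mol. Among 210 counted steps of this class the median correction is -14.7 kcal/mol; -15.8 kcal/mol to -14.0 kcal/mol holds four in five; this step lies inside that range. With the class known, take 14.7 kcal/mol off a further step's electronic reaction energy to get the one in free energy, with a margin of 1.1 kcal/mol, that range's farthest reach from its median; such a margin covers the correction alone and says nothing of how accurate either reaction energy is. On this step the rule by the count of molecules gives -11.7 kcal/mol, which is the computed value to the tenth. By the class's median, 3.4 kcal/mol less 14.7 kcal/mol, the estimate for this step is -11.3 kcal/mol: a gap of 0.4 kcal/mol to the computed -11.7 kcal/mol, inside the class's margin of 1.1 kcal/mol; on this step the rule by the count of molecules is the closer of the two.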